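We have one drawing on the board, the one the forecaster saw: `C[N+:8](=[CH2:6])[N-:5]C(=O)C(F)(F)F.[CH2:3]=[CH2:7]>>C[N:8]1[CH2:6][CH2:3][CH2:7][N:5]1C(=O)C(F)(F)F`. The forecaster reasoned at once that the trifluoroacetyl group on N5 would draw on that nitrogen's lone pair and leave N5 a less eager nucleophile.

The step drawn here, read from left to right, is a 1,3-dipolar cycloaddition of an azomethine imine to an alkene. Partner A is `[CH2:6]=[N+:8](C)[N-:5]C(=O)C(F)(F)F`, which bears N5, C6 and N8, and partner B is `[CH2:3]=[CH2:7]`, which bears C3 and C7. The product is drawn with a five-membered ring. Two bonds form, C6-C3 and N5-C7, while C6-N8 and C3-C7 each drop to a single bond.

Let us stay with the forecast for a while. The forecaster argued that a less eager dipole would pay for it in the barrier when it meets plain ethylene. It reasoned that counting from the preformed complex would add to that figure.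

For the forming bonds, the forecaster judged that the methylene end C6 would be the more electrophilic terminus. It expected C6-C3 to be the shorter of the two at the saddle point. It reasoned that N5-C7 would stay longer through weaker early overlap and a delocalized nitrogen.

The forecaster reasoned that two sigma bonds replacing two pi bonds would make the step strongly exothermic and displace the saddle point toward the reactants. It concluded from its lengths and the pyramidalization it pictured that the transition state would be central and not genuinely early.

Now we turn to the calculation and walk to the saddle point, where the optimised structure has C6-C3 at 2.23 Å at the transition state. The forecast of 2.20 Å for C6-C3 is 0.03 Å shorter than the calculated value and counts as a hit. On the nitrogen side we find N5-C7 at 2.31 Å. The forecast of 2.35 Å for N5-C7 is 0.04 Å longer than the calculated value and counts as a hit. For scale, the far end of the path has C6-C3 at 1.54 Å at the product end of the path and N5-C7 at 1.48 Å.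

Lengths alone leave us short of a yardstick for bonding. The bond orders are of Wiberg's kind, in the IAO basis and the charges are IAO charges, at B3LYP-D3(BJ)/def2-SVP. At the saddle point we read a C6-C3 bond order of 0.34 at the transition state and an N5-C7 bond order of 0.25. The old framework shows a C6-N8 bond order of 1.42 and a C3-C7 bond order of 1.62. How far have the new bonds come? C6-C3 stands at 33% of its change in bond order, and N5-C7 stands at 24% of its change in bond order. The two forming bonds have made 29% of their change in bond order on average, and the calculation adds a synchronicity of 0.85 at the transition state. The blind forecast that the transition state would be central does not hold: this is an early transition state.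

What about the electrons at this point? Partner A has taken up 0.04 e of charge at the transition state, and partner B has given up 0.04 e of charge at the transition state. On the frontier orbitals, the gap from the HOMO of partner A to the LUMO of partner B at B3LYP-D3(BJ)/def2-SVP, 6.9 eV, is larger than the gap from the HOMO of partner B to the LUMO of partner A at B3LYP-D3(BJ)/def2-SVP, 5.1 eV.

Now we write the energies on the board. Unless something else is named, barriers are counted from the complex of the two partners and given in electronic energy, in the gas phase, at B3LYP-D3(BJ)/def2-TZVP//B3LYP-D3(BJ)/def2-SVP. Over the whole step the calculation arrives at a reaction energy of -35.8 kcal/mol at B3LYP-D3(BJ)/def2-TZVP//B3LYP-D3(BJ)/def2-SVP in the gas phase, in electronic energy, between the minima at the two ends of the path.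

Next comes the climb, taken apart into distortion and interaction. The 14.4 kcal/mol of electronic energy to distort partner A, the 4.4 kcal/mol of electronic energy to distort partner B and the electronic interaction energy of -14.5 kcal/mol between them add up to the barrier of 4.3 kcal/mol in electronic energy above the separated molecules at B3LYP-D3(BJ)/def2-SVP in the gas phase.

The height we asked about at the start comes out as a barrier of 8.2 kcal/mol at B3LYP-D3(BJ)/def2-TZVP//B3LYP-D3(BJ)/def2-SVP in the gas phase, in electronic energy, above the complex of the two partners. The blind forecast of 14.0 kcal/mol for the barrier in electronic energy above the complex of the two partners at B3LYP-D3(BJ)/def2-TZVP//B3LYP-D3(BJ)/def2-SVP in the gas phase lies 5.8 kcal/mol over the calculated value.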